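At the reactant end of the path nothing has yet moved, and the whole system is a single neutral molecule, drawn with its reacting atoms labelled as `O=[S:1]1(=O)[CH2:7][CH:2]=[CH:6][C:5](c2cccnc2)=[CH:3][CH2:8]1`. The step as a whole is written `O=[S:1]1(=O)[CH2:7][CH:2]=[CH:6][C:5](c2cccnc2)=[CH:3][CH2:8]1>>O=[S:1]=O.c1cncc(/[C:5](=[CH:6]/[CH:2]=[CH2:7])[CH:3]=[CH2:8])c1`. The step drawn here, read from left to right, is a cheletropic loss of sulfur dioxide from a 2,7-dihydrothiepine 1,1-dioxide to a hexa-1,3,5-triene whose middle double bond is cis along the chain.

The ring of the reactant has seven members, and going round it from sulfur the atoms run S1, C7, C2, C6, C5, C3, C8, with C8 joined back to S1. S1 carries two oxygen atoms, each drawn with a double bond, and its two ring neighbours are C7 and C8. Both of these are methylene carbons, and they are the reacting atoms at which the ring is cut. The ring holds two carbon-carbon double bonds, C2-C6 and C5-C3, and the single bond C6-C5 links them. C2, C6 and C3 each carry one hydrogen. C5 carries no hydrogen; it bears a pyridine ring, and between the pyridine carbon attached to C5 and the pyridine nitrogen stands one ring carbon. That is the only substituent on the carbon part of the seven-membered ring. C3 alone separates C8 from C5, while C2 and C6 separate C7 from C5, so the two methylene ends differ as drawn.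

Two bonds break, C7-S1 and C8-S1, and no bond forms between atoms that were unbonded at the start. S1 leaves with its two oxygen atoms as `O=S=O`. The six carbons stay linked as an open chain, `[CH2:7]=[CH:2]/[CH:6]=[C:5](\[CH:3]=[CH2:8])c1cccnc1`, which runs C7, C2, C6, C5, C3, C8. Along that chain the bonding shifts: C7-C2 rises to a double bond, C6-C5 rises to a double bond, and C3-C8 rises to a double bond, while C2-C6 drops to a single bond and C5-C3 drops to a single bond. C7 and C8 end up as the two terminal methylene ends of the chain. The pyridine ring stays on C5, an inner carbon of the chain, and it is drawn alike on both sides of the step.

How far a bond has come means the share that it has made of its change in Wiberg bond order between the path's two ends; energies are electronic, at B3LYP-D3(BJ)/def2-SVP, in the gas phase, counted from the minimum at the reactant end of the path. 20.1 kcal/mol up to the saddle point, +12.9 kcal/mol from end to end of the path. At the saddle point C7-S1 measures 2.25 Å (bond order 0.33) and C8-S1 measures 2.53 Å (bond order 0.19). On the mean the two breaking bonds have come 66% of their way at the saddle point; the 106 steps of its class computed alike show a median of 64%, eight of ten between 59% and 67%: this step lies at the upper edge of that span, within a point of its end. Cut in two at their median reaction energy, +12.3 kcal/mol, these steps part so: the less uphill half has its saddle points at a median of 63%, the other half at 65%: 2 points apart, the less uphill half the less far along, but step by step the tie is weak (a correlation of +0.47 between reaction energy and progress; under +0.50): in this class the two halves do not part clearly; this step is of the more uphill half. Its class beside two others computed alike, in the order of their median reaction energies; each gives that median and the median of how far the bonds have come at the saddle points: a reduction of a carbonyl group by a borane (hydride from boron to carbon), 156 steps: -41.2 kcal/mol, 31%; a four-electron ring opening of a 2H-oxete, 237 steps: -27.4 kcal/mol, 49%; this step's class, 106 steps: +12.3 kcal/mol, 64%. In this step's class the bonds have come within 5 points of the class's median in eight of ten or more of the steps: so much to allow for on a next step of the class. With the geometries unchanged, a better level, ωB97M-V/def2-TZVP, gives this step a barrier of 37.3 kcal/mol and a reaction energy of +23.7 kcal/mol. At ωB97M-V/def2-TZVP the median reaction energy for this step's class would be about +22 kcal/mol in place of +12.3 kcal/mol.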